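Start with what the forecaster had on the desk: the structures, the bonds that change, the level, the medium and the question, and no number of the calculation at all. Here is the same drawing for you: `C1CC1[N+:5](=[CH2:2])[O-:3].O=C[CH:1]=[CH2:4]>>O=C[C@@H:1]1[CH2:2][N:5](C2CC2)[O:3][CH2:4]1`. The step drawn here, read from left to right, is a 1,3-dipolar cycloaddition of a nitrone to an alkene. Partner A is `[CH2:2]=[N+:5]([O-:3])C1CC1`, which bears C2, O3 and N5, and partner B is `[CH2:4]=[CH:1]C=O`, which bears C1 and C4.

Read it with me. In partner A, C2 is doubly bonded to N5, and N5 carries O3 and a three-membered carbon ring. In partner B, C1 and C4 share a double bond, and the formyl group stands on C1. Which bonds must form? Two of them: C2-C1 and O3-C4. That closes a five-membered ring of C1, C2, N5, O3 and C4. C2-N5 drops to a single bond, and C1-C4 drops to a single bond as well.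

What could you say from this alone? The forecaster reasoned that the formyl group would activate C1 toward the nitrone carbon C2 as the nucleophile, which is mistaken on both counts: the formyl group makes C4 the electrophilic end of the alkene, and the nucleophilic end of a nitrone is the oxygen. On that premise, it expected C2-C1 to be noticeably shorter than O3-C4 at the transition state. The forecaster reasoned that the barrier should be that of an alkyl nitrone adding to an activated double bond, counted from the complex of the two partners. The forecaster concluded that the forming ring should still be open at the saddle point and that the transition state would be early.

Now to the computed path. The saddle point has a single imaginary frequency of 390i cm-1, and along the path the bonds change in one stage. How long is C2-C1 there? Against a C2-C1 distance of 1.55 Å at the product end of the path, the optimised structure has a C2-C1 distance of 2.19 Å at the transition state. The forecast of 2.20 Å for C2-C1 turned out 0.01 Å too long, which counts as a hit. Now take O3-C4: beside an O3-C4 distance of 1.44 Å at the product end of the path, the saddle point carries an O3-C4 distance of 1.96 Å at the transition state. On the carbon-oxygen distance, the forecast of 2.35 Å for O3-C4 turned out 0.39 Å too long. So the guess that C2-C1 would be noticeably shorter than O3-C4 does not hold.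

One convention comes in here: the charges are IAO charges and the bond orders are of Wiberg's kind, in the IAO basis, at B3LYP-D3(BJ)/def2-SVP. With that in hand, how far have the two forming bonds come? The bond order of C2-C1 at the transition state, 0.37, is smaller than that of O3-C4, 0.45. Put as progress, C2-C1 has made 39% of its change in bond order at the transition state, and O3-C4 has made 46% of its change in bond order. The two forming bonds have made 43% of their change in bond order on average. A further gauge is a synchronicity of 0.91 at the transition state. Meanwhile the calculation has a bond order of 1.38 for C2-N5 at the transition state, a bond order of 1.40 for C1-C4 and a bond order of 1.18 for N5-O3. So what kind of transition state do you have? The blind forecast that the transition state would be early does not hold: this is a central transition state.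

Which way does charge run at that point? Partner A has given up 0.07 e of charge at the transition state, and partner B has taken up 0.07 e of charge at the transition state. Now look at the frontier orbitals. The gap from the HOMO of partner A to the LUMO of partner B at B3LYP-D3(BJ)/def2-SVP, 4.2 eV, is smaller than the gap from the HOMO of partner B to the LUMO of partner A at B3LYP-D3(BJ)/def2-SVP, 6.4 eV.

Energies come at the end, with one convention for them: unless something else is named, barriers are counted from the complex of the two partners and given in electronic energy, in the gas phase, at ωB97X-D/def2-TZVP//B3LYP-D3(BJ)/def2-SVP. What does it cost to bring the partners into their saddle-point shapes? The electronic distortion energy of partner B at B3LYP-D3(BJ)/def2-SVP in the gas phase, 9.9 kcal/mol, is smaller than that of partner A, 14.9 kcal/mol. Against that stands an electronic interaction energy of -19.5 kcal/mol between the two distorted partners at the transition state at B3LYP-D3(BJ)/def2-SVP in the gas phase. The whole step comes out at a reaction energy of -20.7 kcal/mol at ωB97X-D/def2-TZVP//B3LYP-D3(BJ)/def2-SVP in the gas phase, in electronic energy, between the minima at the two ends of the path. And how high is the climb? The barrier in electronic energy above the complex of the two partners in the gas phase, always with the saddle point and the minima on both sides as optimised at B3LYP-D3(BJ)/def2-SVP, comes to 12.1 kcal/mol at B3LYP-D3(BJ)/def2-SVP, 11.5 kcal/mol at B3LYP-D3(BJ)/6-31G(d), 12.4 kcal/mol at M06-2X/6-31G(d), 15.1 kcal/mol at M06-2X/def2-TZVP and 15.9 kcal/mol at ωB97X-D/def2-TZVP. The blind forecast of 14.0 kcal/mol for the barrier in electronic energy above the complex of the two partners at ωB97X-D/def2-TZVP//B3LYP-D3(BJ)/def2-SVP in the gas phase turned out 1.9 kcal/mol too low, which counts as a hit. The path computed for this step runs through the exo saddle point.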